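Shown `[CH3:7][OH:8].c1ccc([C:6](C2CC2)=[O:4])cc1>>[CH2:7]=[O:8].c1ccc([C@H:6](C2CC2)[OH:4])cc1`, the forecaster thought first of what was missing from the drawing: with no catalyst present, the two molecules alone would have to carry the whole redistribution of charge. As drawn, from left to right, this step is an uncatalysed transfer of two hydrogens from an alcohol to a carbonyl group. Partner A is `[CH3:7][OH:8]`, which bears H7, H8, C7 and O8, and partner B is `[O:4]=[C:6](c1ccccc1)C1CC1`, which bears O4 and C6.

The drawing fixes the atoms involved. H7 and H8 start on partner A, H7 on C7 and H8 on O8, and C7 and O8 are joined to each other. Partner B carries its carbonyl group as C6 and O4, and C6 also bears a phenyl ring and a cyclopropyl ring. Two bonds form, H7-C6 and H8-O4, and two break, H7-C7 and O8-H8. C7-O8 rises to a double bond and C6-O4 drops to a single bond, and the products are `C=O` and `O[C@H](c1ccccc1)C1CC1`.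

The forecaster reasoned that this transfer would be costly with the partners left to themselves. It reasoned that the phenyl and cyclopropyl groups would donate into the carbonyl by conjugation and that C6 would then be less electrophilic. It judged partner A a poor hydride donor since the carbon giving up H7 would get no help from alkyl substitution. The forecaster concluded that the overall change should be uphill. The forecaster assumed that conjugation in partner B would add a little to the barrier. One figure above the complex of the two partners was expected from all this. The forecaster inferred that the transition state should resemble the products and be late. It expected H7 to stand far from C7 and close to C6, with H8 nearly bonded to O4. It also expected a definite length for each of two bonds: H7-C7 stretched and H8-O4 already short.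

Turning to the calculation, the level is ωB97M-V/def2-TZVP//B3LYP-D3(BJ)/def2-SVP in the gas phase and the energies are given in electronic energy, unless something else is named; a barrier is counted from the complex of the two partners. The balance of the whole step is a reaction energy in electronic energy between the minima at the two ends of the path at ωB97M-V/def2-TZVP//B3LYP-D3(BJ)/def2-SVP in the gas phase that comes to 14.2 kcal/mol. A continuum medium comes in next. Going from the gas phase to the SMD (solvation model based on density) continuum model of toluene at B3LYP-D3(BJ)/def2-SVP, in electronic energy, raises the barrier, counted from the separated molecules, by 1.3 kcal/mol. Going from the gas phase to the SMD (solvation model based on density) continuum model of acetonitrile at B3LYP-D3(BJ)/def2-SVP, in electronic energy, raises the barrier, counted from the separated molecules, by 1.9 kcal/mol. Five treatments of the electrons then give the height of the saddle point. Keeping the structures of the saddle point and of the minima on both sides as B3LYP-D3(BJ)/def2-SVP gave them, the barrier in electronic energy above the complex of the two partners in the gas phase is 37.2 kcal/mol at B3LYP-D3(BJ)/def2-SVP, 40.2 kcal/mol at M06-2X/6-311+G(d,p), 41.5 kcal/mol at M06-2X/6-31G(d), 40.3 kcal/mol at ωB97X-D/def2-TZVP and 41.2 kcal/mol at ωB97M-V/def2-TZVP. The blind forecast of 46.0 kcal/mol for the barrier in electronic energy above the complex of the two partners at ωB97M-V/def2-TZVP//B3LYP-D3(BJ)/def2-SVP in the gas phase came out 4.8 kcal/mol too high.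

The cost of reshaping the two molecules can be read partner by partner: the electronic distortion energy of partner A at B3LYP-D3(BJ)/def2-SVP in the gas phase, 61.1 kcal/mol, is larger than that of partner B, 16.9 kcal/mol. Against that cost stands an electronic interaction energy of -52.7 kcal/mol between the two distorted partners at the transition state at B3LYP-D3(BJ)/def2-SVP in the gas phase. The frontier orbitals of the partners come next. The gap from the HOMO of partner B to the LUMO of partner A at B3LYP-D3(BJ)/def2-SVP, 8.4 eV, is larger than the gap from the HOMO of partner A to the LUMO of partner B at B3LYP-D3(BJ)/def2-SVP, 5.6 eV.

The geometry begins with the bond from C7 to H7. The optimised structures have H7-C7 measuring 1.11 Å at the reactant end of the path and H7-C7 measuring 1.33 Å at the transition state. The forecast of 1.38 Å for H7-C7 came out 0.05 Å too long, which counts as a hit. At O4 the computed structures carry H8-O4 measuring 0.97 Å at the product end of the path and H8-O4 measuring 1.11 Å at the transition state. The forecast of 1.15 Å for H8-O4 came out 0.04 Å too long, which counts as a hit. The other two bonds of the transfer stand at H7-C6 measuring 1.36 Å and O8-H8 measuring 1.29 Å.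

For how far each bond has changed, by bond order is meant the Wiberg bond order in the IAO basis, by charge the IAO charge, at B3LYP-D3(BJ)/def2-SVP. The bond order of H7-C6 at the transition state, 0.45, is smaller than that of H8-O4, 0.53, and the bond order of H7-C7 at the transition state, 0.47, is larger than that of O8-H8, 0.34. The two carbon-oxygen bonds show C7-O8 with a bond order of 1.37 at the transition state and C6-O4 with a bond order of 1.22. Between the partners, partner A has given up 0.18 e of charge at the transition state, and partner B has taken up 0.18 e of charge at the transition state. Atom by atom, C7 has a charge of -0.16 e on C7 at the reactant end of the path and a charge of 0.01 e on C7 at the transition state. C6 has a charge of 0.37 e on C6 at the reactant end of the path and a charge of 0.26 e on C6 at the transition state.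

For the hydrogen that travels between the two carbons, H7-C7 stands at 50% of its change in bond order, and H7-C6 stands at 48% of its change in bond order. H7-C7 and H7-C6 are about equally far along at the transition state. For the hydrogen that travels between the two oxygens, H8-O4 stands at 62% of its change in bond order at the transition state, and O8-H8 stands at 62% of its change in bond order. At the transition state, H8-O4 and O8-H8 are about equally far along. Along the path H8-O4 and H7-C6 change together. The path has a single stage. On average the four forming and breaking bonds stand at 56% of their change in bond order at the transition state, with a synchronicity of 0.92 at the transition state. The blind forecast that the transition state would be late does not hold: the saddle point is central.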